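Structures before anything else. `C[C:5]#[N+:9][CH2-:4]` has three atoms in a row: C5, N9 and C4. C5 carries a methyl group. C4 is a methylene end, with two hydrogens and no carbon substituent. N9 sits between them and bears the formal plus charge, and C4 bears the formal minus charge. `C/[CH:8]=[CH:6]/[N+](=O)[O-]` has a double bond between C8 and C6. C6 carries the nitro group and one hydrogen. C8 carries a methyl group and one hydrogen.

I see two ends on each molecule. Each end of one has to bond to an end of the other. There are two ways to pair them, and I write both down. One way is `C[C:5]#[N+:9][CH2-:4].C/[CH:8]=[CH:6]/[N+](=O)[O-]>>C[C:5]1=[N:9][CH2:4][C@H:6]([N+](=O)[O-])[C@H:8]1C`. Here C5-C8 forms and C4-C6 forms. C8-C6 drops to a single bond, and C5-N9 drops from a triple to a double bond. C6, the nitro-bearing carbon, is now bonded to C4, the unsubstituted carbon. I call this the nitro-bearing carbon at unsubstituted carbon path.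

The other way is `C[C:5]#[N+:9][CH2-:4].C/[CH:8]=[CH:6]/[N+](=O)[O-]>>C[C:5]1=[N:9][CH2:4][C@@H:8](C)[C@@H:6]1[N+](=O)[O-]`. Here C5-C6 forms and C4-C8 forms. C6-C8 drops to a single bond, and C5-N9 drops from a triple to a double bond. C6 is now bonded to C5, the carbon with the methyl group. I call this the nitro-bearing carbon at substituted carbon path. Each product as drawn holds a five-membered ring.

Three things are open. How long are the two new bonds at each transition state? How high is each barrier? Do the charges on the reacting carbons set the two transition states apart? I take them in that order.

The bond orders are of Wiberg's kind, in the IAO basis and the charges are IAO charges, at B3LYP-D3(BJ)/def2-SVP.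

I begin with the pairing that joins C6 to C4. C4-C6 at the transition state of the nitro-bearing carbon at unsubstituted carbon path, 2.86 Å, is longer than C5-C8, 2.31 Å. Now the pairing that joins C6 to C5. C5-C6 at the transition state of the nitro-bearing carbon at substituted carbon path, 2.56 Å, is longer than C4-C8, 2.48 Å. Where do these saddle points sit along the paths? The transition state is early in both paths.

Now the height. The setting, unless another is named: electronic energy, ωB97M-V/def2-TZVP//B3LYP-D3(BJ)/def2-SVP, the gas phase, with a barrier measured from the separated molecules. I put the two paths side by side: the barrier in electronic energy above the separated molecules at ωB97M-V/def2-TZVP//B3LYP-D3(BJ)/def2-SVP in the gas phase on the nitro-bearing carbon at unsubstituted carbon path, -1.6 kcal/mol, and that on the nitro-bearing carbon at substituted carbon path, -0.7 kcal/mol, are about the same. I note the minus sign on both values. Do the two barriers separate? The barrier in electronic energy above the separated molecules at ωB97M-V/def2-TZVP//B3LYP-D3(BJ)/def2-SVP in the gas phase of the nitro-bearing carbon at substituted carbon path and that of the nitro-bearing carbon at unsubstituted carbon path lie 0.9 kcal/mol apart, which counts as about the same. I settle the verdict there: the nitro-bearing carbon at unsubstituted carbon path and the nitro-bearing carbon at substituted carbon path lie too close to name a winner.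

Next, the charges at the two saddle points. I start with C5, the carbon with the methyl group. The charge on C5 at the transition state of the nitro-bearing carbon at substituted carbon path, 0.10 e, is more positive than that at the transition state of the nitro-bearing carbon at unsubstituted carbon path, 0.07 e. Then C4, the methylene end. The charge on C4 at the transition state of the nitro-bearing carbon at unsubstituted carbon path, -0.24 e, is more positive than that at the transition state of the nitro-bearing carbon at substituted carbon path, -0.29 e. Now the carbons of the former double bond. I read a charge of -0.17 e on C6 at the transition state of the nitro-bearing carbon at unsubstituted carbon path and a charge of -0.08 e on C8. The other pairing brings a charge of -0.15 e on C6 at the transition state of the nitro-bearing carbon at substituted carbon path and a charge of -0.11 e on C8.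

What about the products? The reaction energy in electronic energy between the separate, relaxed molecules of the two sides at ωB97M-V/def2-TZVP//B3LYP-D3(BJ)/def2-SVP in the gas phase on the nitro-bearing carbon at unsubstituted carbon path, -78.4 kcal/mol, and that on the nitro-bearing carbon at substituted carbon path, -77.5 kcal/mol, are about the same. One more look at the two barriers closes my list. The barrier in electronic energy above the separated molecules at B3LYP-D3(BJ)/def2-SVP in the gas phase on the nitro-bearing carbon at unsubstituted carbon path, -5.1 kcal/mol, and that on the nitro-bearing carbon at substituted carbon path, -4.6 kcal/mol, are about the same.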